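Picture somebody who has only the two drawn structures. The forecaster thought at once of two hydrogens crossing from one molecule to the other in a single event. Let me fix the names before we go on: partner A is `C[CH:3]([NH2:7])O`, which bears H3, C3, H7 and N7, and partner B is `[CH2:4]=[O:2]`, which bears O2 and C4. You can read the bookkeeping straight off the drawing. H3-C3 breaks and C4-H3 forms, which carries one hydrogen from carbon to carbon. H7-N7 breaks and O2-H7 forms, which carries the other hydrogen from nitrogen to oxygen. Count the atoms involved, namely C3, H3, C4, O2, H7 and N7, and you have a ring of six atoms. The products are `CO` and `[H]/N=C(\C)O`.

How did the forecast go on from there? The forecaster pictured H3 travelling as a hydride-like hydrogen and H7 as a proton. It reasoned that the hydroxyl and methyl groups on the carbon that gives up H3 should steady the positive character growing there. The forecaster judged the small carbonyl compound to be an unhindered and polarized acceptor. Against that, it reasoned that two bonds to hydrogen would have to stretch at once inside a cyclic arrangement. The barrier was therefore expected to lie above that of a simple proton shift and below that of a purely thermal transfer of two hydrogens between hydrocarbons.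

What about the look of the saddle point? The forecaster assumed a reaction that would be roughly thermoneutral, so the transition state should sit near the middle. The hydride passage between the two carbons was expected to be close to symmetric. The proton passage from nitrogen to oxygen should trail slightly, the forecaster thought, with the nitrogen end only moderately stretched.

Now to the calculation, geometry before energy. The located saddle point has a single imaginary frequency of 987i cm-1, and the path has a single stage. Where do the four hydrogen distances stand? The calculation gives 1.30 Å for C4-H3 and 1.44 Å for O2-H7 and 1.46 Å for H3-C3 and 1.12 Å for H7-N7 at the transition state. For reference, the starting complex has H3-C3 measuring 1.11 Å at the reactant end of the path and H7-N7 measuring 1.02 Å.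

Lengths are one gauge; bond orders are another. A word on definitions: the bond orders are of Wiberg's kind, in the IAO basis and the charges are IAO charges, at B3LYP-D3(BJ)/def2-SVP. On the carbon-to-carbon side, H3-C3 has made 61% of its change in bond order at the transition state, and C4-H3 has made 58% of its change in bond order. On the nitrogen-to-oxygen side, H7-N7 has made 30% of its change in bond order, and O2-H7 has made 30% of its change in bond order. Averaged over the ring, on average the four forming and breaking bonds stand at 45% of their change in bond order. The calculation also assigns a synchronicity of 0.78 at the transition state.

Does charge cross between the molecules? The calculation finds that partner A has given up 0.37 e of charge at the transition state.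

Now you need a convention for energies: barriers are counted from the complex of the two partners; unless something else is named they are given in electronic energy, in the gas phase, at ωB97M-V/def2-TZVP//B3LYP-D3(BJ)/def2-SVP. How high is the climb? The calculation gives a barrier of 31.8 kcal/mol in electronic energy above the complex of the two partners at ωB97M-V/def2-TZVP//B3LYP-D3(BJ)/def2-SVP in the gas phase. What do the other methods say? The calculation finds that on this one geometry the barrier in electronic energy above the complex of the two partners in the gas phase comes to 25.9 kcal/mol at B3LYP-D3(BJ)/def2-SVP, 30.7 kcal/mol at M06-2X/def2-TZVP and 31.8 kcal/mol at ωB97M-V/def2-TZVP. The far side of the path is reached with a reaction energy of -18.3 kcal/mol in electronic energy between the minima at the two ends of the path at ωB97M-V/def2-TZVP//B3LYP-D3(BJ)/def2-SVP in the gas phase. At this level and between these minima, the reaction is more downhill than the roughly thermoneutral one that the forecaster assumed.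

That leaves the guesses, item by item. On the height: the blind forecast of 32.0 kcal/mol for the barrier in electronic energy above the complex of the two partners at ωB97M-V/def2-TZVP//B3LYP-D3(BJ)/def2-SVP in the gas phase came out 0.2 kcal/mol too high, which counts as a hit. On the bond from carbon to the hydride-like hydrogen: the blind forecast of 1.38 Å for H3-C3 at the transition state came out 0.08 Å too short, which counts as a hit. On the bond from nitrogen to its hydrogen: the forecast of 1.22 Å for H7-N7 came out 0.10 Å too long, which counts as a hit. On where the saddle point sits along the path: the blind forecast that the transition state would be central holds: this is a central transition state.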